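The forecaster had the drawn step in front of it, `[CH2:9]=[S+:5][O-:1].C[C:4](C)=[CH:6]c1ccncc1>>C[C:4]1(C)[CH2:9][S:5][O:1][C@@H:6]1c1ccncc1`, along with the bonds that change and what was asked. It had no number of the calculation. Everything it said had to come from the structures.

The step drawn here, read from left to right, is a 1,3-dipolar cycloaddition of a sulfine (a thiocarbonyl oxide) to an alkene.

Partner A is `[CH2:9]=[S+:5][O-:1]`, which bears O1, S5 and C9, and partner B is `C[C:4](C)=[CH:6]c1ccncc1`, which bears C4 and C6.

What can be read off the drawing? In partner A, C9 is doubly bonded to S5, which carries a formal positive charge, and S5 is singly bonded to O1, which carries a formal negative charge. In partner B, C4 carries two methyl groups and is doubly bonded to C6, which carries the pyridine ring. Across the arrow, two bonds form, C9-C4 and O1-C6, and a ring of five atoms closes through C4, C9, S5, O1 and C6. C9-S5 drops to a single bond, and C4-C6 drops to a single bond.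

Three things have to be known beyond that drawing: how long the forming bonds are at the saddle point, where that point lies on the path, and what the barrier is.

The forecaster expected C9-C4 to be the more advanced of the two forming bonds. It reasoned that the two methyl groups on C4 would keep that bond from being very short. The two forming bonds were therefore expected to differ only modestly, with C9-C4 somewhat shorter than O1-C6. Both should still be distant from their product values, and the forecaster concluded that the saddle point would be central.

For the height, the forecaster judged sulfines to be reactive dipoles. It reasoned that this pair would offer no strong match of donor and acceptor to bring the barrier down. The substituted alkene and the lost conjugation with the pyridine ring should push the barrier up. The forecaster assumed that the complex of the two partners would have to be undone as well. The forecaster concluded with one figure for the barrier above that complex.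

How long, then, are the forming bonds at the saddle point? The calculation finds C9-C4 measuring 2.13 Å at the transition state, on the way to C9-C4 measuring 1.55 Å at the product end of the path. The blind forecast of 2.25 Å for C9-C4 at the transition state came out 0.12 Å too long, which counts as a hit.

The oxygen end needs the same check. Here the optimised structure has O1-C6 measuring 2.37 Å, on the way to O1-C6 measuring 1.41 Å at the product end of the path. The blind forecast of 2.40 Å for O1-C6 at the transition state came out 0.03 Å too long, which counts as a hit.

A length is one measure; how much bonding stands behind it is a second question. Here the charges are IAO charges and the bond orders are of Wiberg's kind, in the IAO basis, at B3LYP-D3(BJ)/def2-SVP. The saddle point carries a bond order of 0.42 for C9-C4 at the transition state and a bond order of 0.25 for O1-C6. C9-C4 stands at 43% of its change in bond order, and O1-C6 stands at 25% of its change in bond order. On average the two forming bonds stand at 34% of their change in bond order. On the position of the saddle point, the blind forecast that the transition state would be central does not hold: the saddle point is early.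

What of the bonds already present in the partners? The same structure shows a bond order of 1.31 for C9-S5 at the transition state, a bond order of 1.42 for C4-C6 and a bond order of 1.18 for S5-O1.

Is this one event or several? Along the path the bonds change in one stage, and along the path C9-C4 changes before O1-C6.

Does charge pass between the partners on the way up? Partner B has given up 0.12 e of charge at the transition state, and partner A has taken up 0.12 e of charge at the transition state. Which pairing of frontier orbitals has the narrower gap? The gap from the HOMO of partner A to the LUMO of partner B at B3LYP-D3(BJ)/def2-SVP, 6.0 eV, is larger than the gap from the HOMO of partner B to the LUMO of partner A at B3LYP-D3(BJ)/def2-SVP, 4.2 eV.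

Only now does energy enter the argument, and its terms have to be fixed first: unless something else is named, an energy here is an enthalpy at ωB97M-V/def2-TZVP on geometries from B3LYP-D3(BJ)/def2-SVP in the gas phase, and a barrier is counted from the complex of the two partners. How much is released over the whole step? Between the two ends stands a -28.9 kcal/mol reaction energy in enthalpy between the minima at the two ends of the path at ωB97M-V/def2-TZVP//B3LYP-D3(BJ)/def2-SVP in the gas phase.

What does each partner pay to reach its shape at the saddle point, and what does their contact return? The 13.9 kcal/mol of electronic energy to distort partner A, the 11.6 kcal/mol of electronic energy to distort partner B and the electronic interaction energy of -14.3 kcal/mol between them add up to the barrier of 11.2 kcal/mol in electronic energy above the separated molecules at B3LYP-D3(BJ)/def2-SVP in the gas phase.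

One number is still open, the climb from the complex. Computed for this step is a barrier of 27.1 kcal/mol in enthalpy above the complex of the two partners at ωB97M-V/def2-TZVP//B3LYP-D3(BJ)/def2-SVP in the gas phase. The blind forecast of 17.0 kcal/mol for the barrier in enthalpy above the complex of the two partners at ωB97M-V/def2-TZVP//B3LYP-D3(BJ)/def2-SVP in the gas phase came out 10.1 kcal/mol too low.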